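`CCC[C:7]#[N+:8][CH-:9][C:6]1=[C:5]([CH3:2])CCC1>>CCC/[CH:7]=[N:8]/[CH:9]=[C:6]1/CCC[C:5]1=[CH2:2]`

`COC[C:7]#[N+:8][CH-:9][C:6]1=[C:5]([CH3:2])CCC1>>COC/[CH:7]=[N:8]/[CH:9]=[C:6]1/CCC[C:5]1=[CH2:2]`

The pair shown is made of two reactions of a single class: each time, from left to right as drawn, a [1,6] shift of hydrogen from a methyl group, cis to the dipole on the far carbon of the vinyl group, to the nitrile carbon of a C-vinyl nitrile ylide, giving a 2-azatriene.

Common to the propyl member and the methoxymethyl member is the set of atoms whose bonds change, and the change itself. Each left-hand side is a nitrile ylide: C7 has a triple bond to N8, which bears a formal positive charge, and C9, bonded to N8 and C6, bears a formal negative charge. C6 and C5 are ring atoms joined by a double bond, and C5 carries the methyl carbon C2, to which H2 is bonded. Each right-hand side is free of formal charges. The bond H2-C7 is new, and H2-C2 is gone. C2-C5 rises to a double bond, which gives a methylene end on the ring. C6-C9 rises to a double bond, and C5-C6 drops to a single bond. The carbon-nitrogen triple bond of the left-hand side stands as a double bond on the right-hand side. The one group that is changed is the group on C7: propyl in the propyl member, methoxymethyl in the methoxymethyl member. On both sides it stands directly on C7, an atom whose bonds change. The two groups differ at the atom next but one to C7: a methylene carbon in the propyl member, oxygen in the methoxymethyl member.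

Right-hand side less left-hand side, taken between the reactant and the product, each at its lowest located minimum: that is either member's reaction energy; gas phase and electronic energy are common to the four reaction energies; the same structures, those optimised at B3LYP-D3(BJ)/def2-SVP, are used at both levels; two reaction energies within 1.0 kcal/mol of each other are too close to call; otherwise the more negative one is named as the lower. Taken at B3LYP-D3(BJ)/def2-SVP, the reaction energy is -20.0 kcal/mol in the propyl member's case and -18.3 kcal/mol in the methoxymethyl member's; the two differ by 1.7 kcal/mol, with the propyl member the lower. The propyl member has a reaction energy of -20.1 kcal/mol at B3LYP-D3(BJ)/def2-TZVP, the methoxymethyl member one of -18.6 kcal/mol; the two differ by 1.5 kcal/mol, with the propyl member the lower. Run the methoxymethyl member's reaction forwards and the propyl member's backwards, on paper: the energy of that exchange is the methoxymethyl member's reaction energy less the propyl member's. Between B3LYP-D3(BJ)/def2-SVP and B3LYP-D3(BJ)/def2-TZVP the shifts in reaction energy are -0.1 kcal/mol for the propyl member, -0.3 kcal/mol for the methoxymethyl member: the difference goes from +1.7 kcal/mol to +1.5 kcal/mol, a change of 0.2 kcal/mol. For 123 counted pairs from 113 reactions of the class, a pair's difference changes by a median of 0.4 kcal/mol, against 0.7 kcal/mol for a reaction energy alone, both as sizes; in eight pairs out of ten the change is 0.7 kcal/mol or less; a lower member is named at B3LYP-D3(BJ)/def2-SVP in 88 pairs; at B3LYP-D3(BJ)/def2-TZVP that member stays lower in 77, gives way in none, and the call is too close in 11; the pairs counted for the class include this pair. In the case of one more pair from this class, take the difference as it stands at B3LYP-D3(BJ)/def2-SVP and use that value at B3LYP-D3(BJ)/def2-TZVP: eight pairs out of ten stay within 0.7 kcal/mol; in 77 of the 88 ranked pairs the lower member stays the same; single reaction energies are shifted more, but less than twice as much: 0.7 kcal/mol against 0.4 kcal/mol in the median; what is measured is the change of level, not the error of either level. For this pair the rule is off by 0.2 kcal/mol, a miss within the 0.7 kcal/mol that covers eight pairs in ten; and the propyl member keeps the lower reaction energy from B3LYP-D3(BJ)/def2-SVP to B3LYP-D3(BJ)/def2-TZVP.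

How often such an estimate holds was counted on some computed cases of the class; for further cases it may hold less often.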